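In `N#C[C:3]1=[CH:1]CC[CH:6]=[CH:9]1.C=C[CH:5]=[O:2]>>C=C[C@H:5]1[C@H:1]2CC[C@H:6]([CH:9]=[C:3]2C#N)[O:2]1` two new bonds have to be made, C1-C5 and C6-O2, and the double bonds already there have to be rearranged around them. As drawn, from left to right, this step is a hetero-Diels-Alder reaction of a diene with a heterodienophile. The diene `N#C[C:3]1=[CH:1]CC[CH:6]=[CH:9]1` is a six-membered carbon ring holding the double bonds C1-C3 and C9-C6, joined through C3-C9. The cyano group stands on C3, an inner carbon of the diene; C1 and C6 at its two ends carry one hydrogen each, and two methylene groups link them the other way round the ring. The heterodienophile `C=C[CH:5]=[O:2]` is an aldehyde that reacts through its carbonyl, C5-O2, with a vinyl group and one hydrogen on C5. C1-C3 drops to a single bond, C9-C6 drops to a single bond, and C5-O2 drops to a single bond; C3-C9 rises to a double bond. The reacting atoms at the saddle point form a ring of six atoms, and this transition state is the exo one, with the vinyl group as the reference group. The product `C=C[C@@H:5]1[O:2][C@H:6]2[CH:9]=[C:3](C#N)[C@@H:1]1CC2` is bicyclic: C5 and O2 make a new bridge between C1 and C6, which are now the bridgehead carbons. C5 is a ring carbon bearing vinyl and hydrogen, and O2 is a ring ether oxygen. The two barriers are taken from the separated molecules; one level serves throughout, B3LYP-D3(BJ)/def2-SVP, for geometries and harmonic frequencies too; free energies are for ideal gases at 1 atm each, 298.15 K; in this class two molecules meet at the saddle point. The Gibbs free energy of activation is the electronic barrier plus the changes in zero-point energy and thermal enthalpy, plus the entropy term, which is minus the temperature times the change in entropy. In electronic energy the barrier is 21.1 kcal/mol, in free energy 36.1 kcal/mol: this step's correction comes to +15.0 kcal/mol. At the saddle point the two partners travel and tumble as one body; the free motion that is lost shows in the entropy term, +14.0 kcal/mol by itself. Four in five of 630 counted steps of the class show a correction from +14.2 kcal/mol to +15.9 kcal/mol, median +15.1 kcal/mol; this step's correction lies inside that range. An estimate for a further step of the class: its electronic barrier and 15.1 kcal/mol on top, give or take 0.9 kcal/mol; at least four counted steps in five bear that out. The rule's answer for this step is 36.2 kcal/mol, the calculated barrier 36.1 kcal/mol; they part by 0.1 kcal/mol: inside the margin.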